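`COC[C:9]1=[C:1](C(=O)OC)[C:2](=[O:5])[C:3](=[O:10])[O:4]1`

The reactant has a five-membered ring made up of O4, C9, C1, C2 and C3. C9 carries a methoxymethyl group and is double-bonded to C1, which carries a methyl ester group. C2 and C3 are neighbouring carbonyl carbons, with O5 on C2 and O10 on C3, and C3 is also bonded to the ring oxygen O4. The step as drawn is `COC[C:9]1=[C:1](C(=O)OC)[C:2](=[O:5])[C:3](=[O:10])[O:4]1>>COC[C:9]([C:1](C(=O)OC)=[C:2]=[O:5])=[O:4].[C-:3]#[O+:10]`. As drawn, from left to right, this step is a loss of carbon monoxide from a furan-2,3-dione to an alpha-oxoketene. Both ring bonds of C3 break, O4-C3 and C3-C2, so C3 leaves the ring with O10 as carbon monoxide. In the drawing, O4-C9 rises to a double bond, C1-C9 drops to a single bond, C2-C1 rises to a double bond and C3-O10 rises to a triple bond.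

The forecaster reasoned that C3-C2 would be the weaker bond because it joined two carbonyl carbons. It expected C3-C2 to change first and O4-C3 to let go later. The forecaster concluded that the path would run in two stages through a single transition state. The forecaster assumed that this transition state would be central. The forecaster guessed a barrier height from these structures alone.

The path can now be followed from its reactant end. The level is B3LYP-D3(BJ)/def2-SVP in the gas phase and the energies are given in electronic energy, unless something else is named; a barrier is counted from the minimum at the reactant end of the path. The charges are IAO charges and the bond orders are of Wiberg's kind, in the IAO basis. The two bonds to watch are O4-C3 and C3-C2. At 1% of the stretch of the path in which the bonds change the electronic energy at B3LYP-D3(BJ)/def2-SVP in the gas phase is 3.9 kcal/mol above the minimum at the reactant end of the path, with O4-C3 at 1.48 Å (bond order 0.85), C3-C2 at 1.62 Å (0.83).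

Where does the transition state lie? The transition state lies at 50% of the stretch of the path in which the bonds change. The blind forecast that the transition state would be central does not hold: judged by how far the bond changes have come, the transition state is late. For the height of this saddle point, the calculation finds a barrier in electronic energy above the minimum at the reactant end of the path at B3LYP-D3(BJ)/def2-SVP in the gas phase that comes to 25.8 kcal/mol. Beside it stands a barrier in electronic energy above the minimum at the reactant end of the path at ωB97M-V/def2-TZVP//B3LYP-D3(BJ)/def2-SVP in the gas phase that comes to 25.7 kcal/mol. The blind forecast of 31.0 kcal/mol for the barrier in electronic energy above the minimum at the reactant end of the path at B3LYP-D3(BJ)/def2-SVP in the gas phase lies 5.2 kcal/mol over the calculated value.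

Do O4-C3 and C3-C2 change together or one after the other? The blind forecast that C3-C2 would change before O4-C3 along the path is one that the numbers lean against: they put O4-C3 ahead, though not by enough on every measure for a firm call. O4-C3 is half changed at 26% of the stretch of the path in which the bonds change. C3-C2 is half changed at 41% of that stretch. As for the shape of the path, the blind forecast that the path would run in two stages does not hold: along the path the bonds change in one stage.

The atoms to look at once more are O4, C3 and C2, now at the last point told here. At 98% of the stretch of the path in which the bonds change the electronic energy at B3LYP-D3(BJ)/def2-SVP in the gas phase is 21.0 kcal/mol above the minimum at the reactant end of the path, with O4-C3 at 2.46 Å (bond order 0.07), C3-C2 at 2.72 Å (0.04). At 98% of that stretch the path is not yet at its end: the energy there lies 6.7 kcal/mol above the minimum at the product end of the path. The step has a reaction energy in electronic energy between the minima at the two ends of the path at B3LYP-D3(BJ)/def2-SVP in the gas phase that comes to 14.3 kcal/mol.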